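Start with the drawing: `COC(=O)[C:1]1=[CH:7][C@@H:6]2[C@H](C(F)(F)F)[C@H](C)[C@H:8]1[O:3][C:9]2=O>>COC(=O)[C:1]1=[CH:8][C@@H](C)[C@@H](C(F)(F)F)[CH:6]=[CH:7]1.O=[C:9]=[O:3]`. The ester group sits on C1, which carries the double bond to C7. C6 bears the lactone carbonyl carbon C9 and stands next to the carbon with the trifluoromethyl group. C8 bears the ring oxygen O3 and stands next to the carbon with the methyl group, and C8 is also bonded to C1. The step drawn here, read from left to right, is a retro-Diels-Alder loss of carbon dioxide from the bicyclic adduct of a 2-pyrone and an alkene.

Two bonds break, C6-C9 and C8-O3, and the bridge of C9 and O3 leaves as carbon dioxide. In the ring, C6-C7 rises to a double bond and C1-C8 rises to a double bond, while C7-C1 drops to a single bond. In the departing bridge, O3-C9 rises to a double bond.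

The forecaster reasoned that the barrier would be set mostly by the cost of stretching two single bonds at once. It expected the carbon-oxygen double bonds of carbon dioxide to appear only late. The forecaster judged that the ester group on C1 would help in the transition state. The forecaster argued that the overall trade would be two single bonds for one more carbon-carbon double bond and the second double bond of carbon dioxide. It expected the new diene to stay in conjugation with the ester, and that gain should leave the electronic energy clearly downhill.

For the figures, what follows is electronic energy at ωB97M-V/def2-TZVP on geometries from B3LYP-D3(BJ)/def2-SVP in the gas phase wherever nothing else is named, with each barrier counted from the reactant at its lowest located minimum. The calculation finds a barrier of 39.5 kcal/mol in electronic energy above the reactant at its lowest located minimum at ωB97M-V/def2-TZVP//B3LYP-D3(BJ)/def2-SVP in the gas phase. The blind forecast of 32.0 kcal/mol for the barrier in electronic energy above the reactant at its lowest located minimum at ωB97M-V/def2-TZVP//B3LYP-D3(BJ)/def2-SVP in the gas phase was 7.5 kcal/mol too low.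

Now the kinds of energy, one at a time. Zero-point energy brings the next figure, a barrier of 36.8 kcal/mol in electronic energy with zero-point energy above the reactant at its lowest located minimum at ωB97M-V/def2-TZVP//B3LYP-D3(BJ)/def2-SVP in the gas phase. The enthalpy of activation is the heat content of the saddle point minus that of the reactant, which means the electronic energy plus the zero-point energy, the thermal energy of motion and the pressure-volume term. For enthalpy the climb comes out as a barrier of 37.2 kcal/mol in enthalpy above the reactant at its lowest located minimum at ωB97M-V/def2-TZVP//B3LYP-D3(BJ)/def2-SVP in the gas phase. The free energy comes next, with a barrier of 36.2 kcal/mol in free energy (harmonic, 1 atm) above the reactant at its lowest located minimum at ωB97M-V/def2-TZVP//B3LYP-D3(BJ)/def2-SVP in the gas phase. The other standard state gives a barrier of 36.2 kcal/mol in free energy (harmonic, 1 M) above the reactant at its lowest located minimum at ωB97M-V/def2-TZVP//B3LYP-D3(BJ)/def2-SVP in the gas phase. The treatment of the low modes brings a barrier of 36.3 kcal/mol in free energy (low modes after Grimme, 1 atm) above the reactant at its lowest located minimum at ωB97M-V/def2-TZVP//B3LYP-D3(BJ)/def2-SVP in the gas phase. With the standard state changed once more, the calculation arrives at a barrier of 36.3 kcal/mol in free energy (low modes after Grimme, 1 M) above the reactant at its lowest located minimum at ωB97M-V/def2-TZVP//B3LYP-D3(BJ)/def2-SVP in the gas phase.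

And where does the count begin? The path has a starting point of its own, and from there the calculation has a barrier of 39.5 kcal/mol in electronic energy above the minimum at the reactant end of the path at ωB97M-V/def2-TZVP//B3LYP-D3(BJ)/def2-SVP in the gas phase.

Now for where the step leads. The path closes with a reaction energy in electronic energy between the minima at the two ends of the path at ωB97M-V/def2-TZVP//B3LYP-D3(BJ)/def2-SVP in the gas phase that comes to -5.6 kcal/mol. It also has a reaction energy in electronic energy between the minima at the two ends of the path at B3LYP-D3(BJ)/def2-SVP in the gas phase that comes to -7.5 kcal/mol. The two products show a reaction energy in electronic energy between the separate, relaxed molecules of the two sides at ωB97M-V/def2-TZVP//B3LYP-D3(BJ)/def2-SVP in the gas phase that comes to -3.0 kcal/mol. The blind forecast of -14.0 kcal/mol for the reaction energy in electronic energy between the separate, relaxed molecules of the two sides at ωB97M-V/def2-TZVP//B3LYP-D3(BJ)/def2-SVP in the gas phase was 11.0 kcal/mol too low.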